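Reacting atoms and what sits on them, straight from the drawing: in `COc1ccc(-[c:3]2[n:8][s:4][c:1](=O)[o:5]2)cc1>>COc1ccc([C:3]#[N+:8][S-:4])cc1.O=[C:1]=[O:5]`, C3 carries an aryl ring with a methoxy group para to the point of attachment, C1 carries an exocyclic carbonyl oxygen, and N8, S4 and O5 carry nothing beyond their ring neighbours. The step drawn here, read from left to right, is a loss of carbon dioxide from a 1,3,4-oxathiazol-2-one to a nitrile sulfide.

On the left stands one molecule, `COc1ccc(-[c:3]2[n:8][s:4][c:1](=O)[o:5]2)cc1`, with a five-membered ring that runs C3, N8, S4, C1, O5 and back to C3. Its ring holds two carbons and three heteroatoms. On the right stand two molecules: the nitrile sulfide `COc1ccc([C:3]#[N+:8][S-:4])cc1` and carbon dioxide, `O=[C:1]=[O:5]`. In the nitrile sulfide the chain runs aryl ring, C3, N8, S4, with C3-N8 drawn as a triple bond, a formal positive charge on N8 and a formal negative charge on S4, the end of the chain. In carbon dioxide C1 carries two double bonds, one to O5 and one to the old carbonyl oxygen. Two bonds break: C3-O5 and S4-C1. No pair of atoms that stands apart on the left is bonded on the right.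

Each reaction energy is taken between the separate, relaxed molecules of the two sides; all energies are electronic energies in the gas phase; the geometries come from B3LYP-D3(BJ)/def2-SVP and stay the same at both levels. At B3LYP-D3(BJ)/def2-SVP this step's reaction energy is 14.8 kcal/mol; at B3LYP-D3(BJ)/def2-TZVP it is 11.8 kcal/mol, a shift of -3.0 kcal/mol. Within the class, over 261 counted steps, the same change of level shifts the reaction energy by -2.9 kcal/mol in the median, by -3.2 kcal/mol to -2.2 kcal/mol in eight of ten; this step is among those counted and lies inside that span. Given a further step of the class, the estimate of the reaction energy at B3LYP-D3(BJ)/def2-TZVP is the value at B3LYP-D3(BJ)/def2-SVP less 2.9 kcal/mol, with a margin of 0.7 kcal/mol (how far that span reaches from its median); such a margin covers the move from one level to the other and says nothing of the error left at the second. Worked on this step, 14.8 kcal/mol less 2.9 kcal/mol makes 11.9 kcal/mol; the calculation at B3LYP-D3(BJ)/def2-TZVP has 11.8 kcal/mol; the difference, 0.1 kcal/mol, is inside the margin. B3LYP-D3(BJ)/def2-TZVP puts this step's reaction energy too low: on the same geometries ωB97M-V/def2-TZVP gives +21.8 kcal/mol.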